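`c12c(c(N)ncn2)c(n[n:1]1[C@H:2]1[CH2:6][N:4](C(=O)C(C)(C)C)[CH2:3][CH2:7][CH2:5]1)-c1ccc(Oc2ccccc2)cc1`

A tert-butyl carbonyl group sits on the ring nitrogen N4, and on C2 sits N1 of a fused pyrazolopyrimidine that carries an amino group and a phenoxyphenyl arm: `c12c(c(N)ncn2)c(n[n:1]1[C@H:2]1[CH2:6][N:4](C(=O)C(C)(C)C)[CH2:3][CH2:7][CH2:5]1)-c1ccc(Oc2ccccc2)cc1`. The moving part is the saturated ring C3-C7-C5-C2-C6-N4, whose last atom is bonded back to C3. Atoms C3 and C6 flank the amide nitrogen, and C6 also links it to the substituted carbon C2. The step is a piperidine ring moving out of its chair. In the chair, N1 on C2 is equatorial. Behind the geometries and energies stands a neural network potential named OrbMol v2. From the chair the ring goes over to a boat-like form.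

The forecaster reasoned that leaving the chair forced the torsions around the ring toward eclipsing, and it took the half-chair cost of a simple ring of this kind as its starting estimate. It read N4 as an amide nitrogen held almost flat by sharing its lone pair with the carbonyl, which left that corner of the ring already flattened, made the torsions about C3-N4 and C6-N4 cheaper than those about carbon-carbon bonds, and trimmed both the barrier and the energy of the twist-boat. It judged that the tert-butyl group pressed on C3 and C6 and probably twisted the amide a little, and that a flexible ring could ease this strain, again helping the boat-like form somewhat. The large fused ring system on C2 was free of axial contacts at the start, but in a twist-boat it met gauche contacts with the hydrogens of C6 and C5 and perhaps missed the best twist, a small penalty that attraction between the aromatic system and the ring partly repaid. The amino and phenoxy arms it set aside as spectators. It placed the transition region at a half-chair with the eclipsing gathered in the C7-C5-C2 stretch, away from the flat nitrogen. Its barrier stayed near the cost for a plain ring, with the twist-boat lying some way above the chair.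

The calculated profile follows. The measure is gas-phase electronic energy, from the first minimum, if nothing else is said. The step crosses a saddle point 10.3 kcal/mol above the start in electronic energy. The barrier belongs to one starting conformer. On the barrier in electronic energy the forecaster offered 9.8 kcal/mol, which is 0.5 kcal/mol too low. The step ends 3.7 kcal/mol above its start in electronic energy. On end minus start in electronic energy the forecaster gave 4.5 kcal/mol, which is 0.8 kcal/mol too high. The profile also holds 6.6 kcal/mol in electronic energy for the reverse step. The vibrational analysis gives 9.4 kcal/mol as the free energy of activation at 298 K (Grimme's treatment of low modes). The free energy of the step at 298 K comes to 3.5 kcal/mol. The potential was fitted to ωB97M-V/def2-TZVPD. The angle sum at N4 moves from about 355° through 360° in the transition structure to about 360°. In the chair the ring's puckering amplitude is 0.58 Å, at the transition state 0.57 Å, in the boat-like form 0.75 Å. The other chair lies beyond this step and was not calculated.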